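`N#CC/[CH:8]=[CH:6]/[CH2:7][B:5](Cl)Cl>>N#CC[C@H:8]([CH:6]=[CH2:7])[B:5](Cl)Cl`

`COC(=O)c1ccc(/[CH:8]=[CH:6]/[CH2:7][B:5](Cl)Cl)cc1>>COC(=O)c1ccc([C@H:8]([CH:6]=[CH2:7])[B:5](Cl)Cl)cc1`

Taken from left to right as drawn, each of the two reactions is a 1,3-borotropic shift of an allylboron compound.

One thing differs between the two structures: the group on C8. In the cyanomethyl member it is a methylene carbon carrying a cyano group. In the 4-(methoxycarbonyl)phenyl member it is a benzene ring, bonded to C8 through one ring carbon, with a methyl ester on the para carbon.

Left-hand side, both members: B5 carries two chlorines and is bonded to the methylene carbon C7, C7 is bonded to C6, and C6 is double-bonded to C8, which holds the group and one hydrogen. Right-hand side, both members: B5 sits on C8, and C6 and C7 make up a terminal vinyl group on that same carbon. C8 is now a stereocentre, with hydrogen, boron, C6 and the group around it.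

Bond changes, the same in both members: B5-C8 forms, B5-C7 breaks, C7-C6 rises to a double bond and C6-C8 drops to a single bond.

Where the group sits: on C8 on both sides, so directly on an atom whose bonds change. On the left-hand side, C6 and C7 separate C8 from B5; on the right-hand side, C8 is bonded to B5. The cyano group and the ester group stand further off, beyond the methylene carbon and across the ring.

What is compared throughout is the reaction energy at B3LYP-D3(BJ)/def2-SVP in the gas phase; right-hand side less left-hand side, taken between the reactant and the product, each at its lowest located minimum: that is either member's reaction energy; neither kind of energy has structures of its own: structures and harmonic frequencies are those of B3LYP-D3(BJ)/def2-SVP; reaction energies are ranked with their signs, the more negative being the lower, and not ranked at 1.0 kcal/mol or less apart; the conditions behind a free energy are an ideal gas at 1 atm for each molecule, and 298.15 K.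

In electronic energy the reaction energy of the cyanomethyl member is 1.7 kcal/mol and that of the 4-(methoxycarbonyl)phenyl member 6.2 kcal/mol: a difference of 4.5 kcal/mol, and the cyanomethyl member lies lower.

In free energy the cyanomethyl member shows a reaction energy of 2.8 kcal/mol, the 4-(methoxycarbonyl)phenyl member one of 6.4 kcal/mol: a difference of 3.6 kcal/mol, and the cyanomethyl member lies lower.

The difference, the 4-(methoxycarbonyl)phenyl member's reaction energy less the cyanomethyl member's, is itself a reaction energy: that of a formal exchange, the 4-(methoxycarbonyl)phenyl member's reaction run forwards and the cyanomethyl member's run backwards.

On going from electronic energy to free energy the reaction energy of the cyanomethyl member shifts by +1.1 kcal/mol, the one of the 4-(methoxycarbonyl)phenyl member by +0.2 kcal/mol; that takes the difference from +4.5 kcal/mol to +3.6 kcal/mol: a change of 0.9 kcal/mol.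

In this class, where 128 pairs of 93 reactions are counted, this change of the kind of energy shifts a reaction energy by 0.7 kcal/mol and the difference within a pair by 1.3 kcal/mol, median sizes; in eight pairs out of ten the difference changes by at most 2.0 kcal/mol; of 103 pairs with a lower member in electronic energy, that member is still the lower in free energy in 96, the other one in none, and the call is too close in 7; this pair is one of the pairs counted for the class.

Looking ahead to the next pair of this class, take the difference in free energy to be its value in electronic energy: within 2.0 kcal/mol of that value eight times out of ten; in 96 of the 103 ranked pairs the lower member stays the same; single reaction energies are shifted no more than differences in this class: 0.7 kcal/mol against 1.3 kcal/mol in the median; the accuracy of the harmonic treatment is not what these counts test.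

This pair's own difference changes by 0.9 kcal/mol between the two settings, within the rule's 2.0 kcal/mol; the ranking is the same both times: the cyanomethyl member lies lower in electronic energy and in free energy.

How often such an estimate holds was counted on some computed cases of the class; for further cases it may hold less often.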